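In `O=C(C(F)(F)F)[C:1]#[N+:6][S-:7].C1COC([C:3]#[N:9])O1>>O=C(C(F)(F)F)[c:1]1[n:6][s:7][c:3](C2OCCO2)[n:9]1`, two bonds have to be made, C1-N9 and S7-C3, while C1-N6 and N9-C3, both triple as drawn on the left, end up as bonds of a ring on the right.

The step drawn here, read from left to right, is a 1,3-dipolar cycloaddition of a nitrile sulfide to a nitrile.

The nitrile sulfide brings a chain of three reacting atoms: C1, N6 and S7. C1 is triply bonded to N6, N6 is singly bonded to S7, and the formal charges stand on these last two atoms, positive on N6 and negative on S7. S7 is the end of the chain and bears no other group. The other end, C1, bears a carbonyl group, whose carbon in turn carries a trifluoromethyl group. The nitrile brings two reacting atoms, C3 and N9, joined by a triple bond. N9 is terminal and bears no other group. C3 bears the acetal carbon of a five-membered ring, which is built from two oxygens and three carbons. Both ring oxygens are attached to that acetal carbon, and the remaining two ring carbons are methylene groups that link the oxygens. The carbon end of the chain, C1, pairs with the nitrogen of the nitrile, N9, and the sulfur end, S7, pairs with the nitrile carbon, C3. The nitrogen-sulfur link of the chain stays in place, and so do the carbonyl group, the trifluoromethyl group and the acetal ring. What is new in the product is a neutral five-membered ring of C1, N6, S7, C3 and N9, in which C1 bears the carbonyl group and C3 bears the acetal ring.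

Counted from the separated molecules; in this class two molecules meet at the saddle point; all at B3LYP-D3(BJ)/def2-SVP, geometries and harmonic frequencies too, as ideal gases at 298.15 K and 1 atm each. A Gibbs free energy of activation adds to the electronic barrier the changes in zero-point energy, thermal enthalpy and, times minus the temperature, entropy. The barrier goes from 2.3 kcal/mol in electronic energy to 16.2 kcal/mol in free energy: by +13.9 kcal/mol. Two molecules become one unit at the saddle point, so free motion turns into vibration: the entropy term alone comes to +13.5 kcal/mol. In the 30 reactions counted for this class the median correction is +12.6 kcal/mol, four in five from +11.7 kcal/mol to +13.9 kcal/mol; here it lies at the upper end of that range. For a further reaction of the class: its electronic barrier plus 12.6 kcal/mol, margin 1.3 kcal/mol: enough in at least four of five counted reactions. For this reaction the sum is 14.9 kcal/mol, the computed barrier 16.2 kcal/mol: a gap of 1.3 kcal/mol, inside the margin.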